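`[CH2:9]=[S+:3][O-:2].C[C:8](C)=[CH:1]C=O>>C[C:8]1(C)[CH2:9][S:3][O:2][C@@H:1]1C=O`

`[CH2:9]=[S+:3][O-:2].C[C:8](C)=[CH:1]c1cccnc1>>C[C:8]1(C)[CH2:9][S:3][O:2][C@@H:1]1c1cccnc1`

Each of the two reactions drawn here, read from left to right, is a 1,3-dipolar cycloaddition of a sulfine (a thiocarbonyl oxide) to an alkene.

The single change: C1 bears a formyl group in the formyl member and a 3-pyridyl group in the 3-pyridyl member. The rest of the two drawings is identical. The dipole is the parent sulfine in both: methylene carbon C9 double-bonded to a positive sulfur S3, and S3 singly bonded to a negative oxygen O2. The alkene partner has its double bond between C8 and C1; C8 holds two methyl groups, C1 holds one hydrogen and the varied group. Two bonds form, C9-C8 and O2-C1, joining each end of the dipole to one alkene carbon. No bond breaks as drawn; C9-S3 drops to a single bond, and so does C8-C1. Note for later: the varied group is attached directly to a reacting atom, C1, the carbon that takes the new bond to O2. In the formyl member an aldehyde carbon is bonded to C1. In the 3-pyridyl member a pyridine ring carbon is bonded to C1, with the ring nitrogen one carbon away from that attachment point. Each product is a saturated five-membered ring running C8, C9, S3, O2, C1, uncharged, with the two methyl groups on C8 and the varied group on C1.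

All barriers here are electronic energies in the gas phase; for either member a barrier is the height above the separated molecules; one set of geometries, from B3LYP-D3(BJ)/def2-SVP, serves both levels; no lower barrier is named where the two lie within 1.0 kcal/mol.

The barriers at B3LYP-D3(BJ)/def2-SVP are 9.6 kcal/mol for the formyl member and 10.8 kcal/mol for the 3-pyridyl member: the formyl member has the lower barrier, by 1.2 kcal/mol.

The formyl member's barrier stands at 21.2 kcal/mol and the 3-pyridyl member's at 23.0 kcal/mol at ωB97M-V/def2-TZVP; the formyl member's is the lower by 1.8 kcal/mol.

Set against B3LYP-D3(BJ)/def2-SVP, ωB97M-V/def2-TZVP moves the formyl member's barrier by +11.6 kcal/mol and the 3-pyridyl member's by +12.2 kcal/mol; taken as the 3-pyridyl member's barrier less the formyl member's, the gap is +1.2 kcal/mol at B3LYP-D3(BJ)/def2-SVP and +1.8 kcal/mol at ωB97M-V/def2-TZVP, a move of 0.6 kcal/mol.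

Over 435 counted pairs, made of 354 reactions of this class, a barrier's move has a median size of 11.6 kcal/mol, a gap's move one of 0.7 kcal/mol, and eight of ten gaps move by no more than 1.1 kcal/mol; 296 of the pairs have a gap that is called at B3LYP-D3(BJ)/def2-SVP: at ωB97M-V/def2-TZVP the order is kept in 248 of these, turned round in none and too close to call in 48; this pair is among those counted.

As for a further pair of this class, the gap at B3LYP-D3(BJ)/def2-SVP stands for the gap at ωB97M-V/def2-TZVP, give or take 1.1 kcal/mol in eight cases of ten; a single barrier is another matter: its median move, 11.6 kcal/mol, is at least twice the gap's, 0.7 kcal/mol; how true either level is lies outside these numbers.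

This pair's own move of the gap, 0.6 kcal/mol, lies within the 1.1 kcal/mol that covers eight cases of ten; the formyl member has the lower barrier at B3LYP-D3(BJ)/def2-SVP and at ωB97M-V/def2-TZVP alike: the order holds.

How often such an estimate holds was counted on some computed cases of the class; for further cases it may hold less often.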